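How do I read this step from its structures, and what can I say of its barrier from one kind of calculation to the next?

Start with the drawing and the groups around the reacting atoms: `C[N+:6]([C-:3](c1cccc([N+](=O)[O-])c1)[CH:5]=[CH2:8])=[CH2:1]>>C[N:6]1[C:3](c2cccc([N+](=O)[O-])c2)=[CH:5][CH2:8][CH2:1]1`. As drawn, from left to right, this step is a 1,5-electrocyclisation of a C-vinyl azomethine ylide.

Look at the reactant from the nitrogen outward. N6 carries the formal positive charge and three substituents: a methyl group, which takes no part in any bond change, the methylene carbon C1, joined to it by a double bond, and C3, joined to it by a single bond. C3 carries the formal negative charge. It has no hydrogen, and besides N6 it bears two groups: an aryl ring and the vinyl group. The aryl ring is a phenyl ring with a nitro group meta to the point where C3 is attached. The vinyl group is C5 and C8, joined by a double bond; C5 bears one hydrogen, and C8 is a methylene end bearing two. Along the backbone the atoms run C1, N6, C3, C5, C8, with a methylene carbon at each end.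

Now the changes. The new bond C1-C8 forms between those two methylene ends. C5-C8 drops to a single bond, C3-C5 rises to a double bond, and N6-C1 drops to a single bond. No hydrogen changes place in the drawings, and no bond breaks.

The product, `C[N:6]1[CH2:1][CH2:8][CH:5]=[C:3]1c1cccc([N+](=O)[O-])c1`, holds a new five-membered ring of one nitrogen and four carbons. In it N6 is neutral and bears the methyl group, C3 is neutral and bears the aryl ring and its double bond to C5, and C8 and C1 are ring methylene carbons.

Both barriers are electronic energies in the gas phase, counted from the reactant at its lowest located minimum, on geometries from B3LYP-D3(BJ)/def2-SVP. This step's barrier reads 11.5 kcal/mol at B3LYP-D3(BJ)/def2-SVP and 11.9 kcal/mol at B3LYP-D3(BJ)/def2-TZVP, a move by +0.4 kcal/mol. For that change the class's median is +0.5 kcal/mol over 93 steps computed alike; eight of ten lie between +0.3 kcal/mol and +1.0 kcal/mol; this step lies inside that span. Between B3LYP-D3(BJ)/def2-SVP and B3LYP-D3(BJ)/def2-TZVP the class's median move is small, +0.5 kcal/mol: on a next step of this class computed alike it is the allowance that counts: 0.5 kcal/mol around the barrier at B3LYP-D3(BJ)/def2-SVP with the median added, as in eight of ten or more of these steps. For this step the sum is 12.0 kcal/mol and the barrier at B3LYP-D3(BJ)/def2-TZVP 11.9 kcal/mol: 0.1 kcal/mol apart, within the allowance; with nothing added the two barriers lie 0.4 kcal/mol apart; this step is one of the 93 steps counted.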